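How much energy stands between the small ring on the left of this arrow and the open form on its right? The step as drawn is `N#C[C:2]1(C#N)[CH2:6][N:7]1c1cccc(Cl)c1>>N#C[C-:2](C#N)[N+:7](c1cccc(Cl)c1)=[CH2:6]`.

The step drawn here, read from left to right, is a ring opening of an aziridine to an azomethine ylide.

Start with the left side. The ring has three atoms: C2, C6 and N7. C2 carries two cyano groups, C6 is a methylene carbon, and N7 carries a chlorophenyl ring. On the right the ring is gone. The bond C2-C6 breaks, and N7-C6 rises to a double bond. N7 now bears a formal plus charge and C2 a formal minus charge.

That leaves several things open for anyone planning around this step. How far must C2-C6 stretch to reach the top of the path? How much double-bond character has N7-C6 picked up by then? And does the formal minus charge on C2, the atom with both cyano groups, already show at the saddle point?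

Charges are IAO charges and bond orders are Wiberg bond orders in the IAO basis, at B3LYP-D3(BJ)/def2-SVP.

Take the bond that breaks. The optimised structures have C2-C6 at 1.52 Å at the reactant end of the path and C2-C6 at 2.01 Å at the transition state. That stretched bond keeps a bond order of 0.51 for C2-C6, and C2-C6 stands at 58% of its change in bond order. Its neighbour in the ring, the bond between the nitrogen and the methylene carbon, shows a bond order of 1.23 for N7-C6.

Where does that put the saddle point between the two ends of the step? This is a central transition state. Is there any stopping place along the way? The path has a single stage.

Now the charges, each atom at both points. C2 has a charge of 0.05 e on C2 at the reactant end of the path and a charge of -0.03 e on C2 at the transition state. For the methylene end, C6 has a charge of -0.12 e on C6 at the reactant end of the path and a charge of -0.10 e on C6 at the transition state.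

That leaves the cost, the thing a synthetic chemist asks about. Energies are given in free energy (low modes after Grimme, 1 M) at ωB97M-V/def2-TZVP//B3LYP-D3(BJ)/def2-SVP in the gas phase, unless something else is named, and a barrier is counted from the reactant at its lowest located minimum. The calculation puts the climb at a 31.3 kcal/mol barrier in free energy (low modes after Grimme, 1 M) above the reactant at its lowest located minimum at ωB97M-V/def2-TZVP//B3LYP-D3(BJ)/def2-SVP in the gas phase. The open form on the right of the arrow comes in with a 7.2 kcal/mol reaction energy in free energy (low modes after Grimme, 1 M) between the separate, relaxed molecules of the two sides at ωB97M-V/def2-TZVP//B3LYP-D3(BJ)/def2-SVP in the gas phase.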